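On the left stand an imine and an amino diol, and the groups on and next to their reacting atoms can be read off the drawing: `[NH:3]=[CH2:1].CC(N)(O)[CH:6]([OH:9])[CH2:2]C>>C[CH2:2][CH2:1][NH2:3].CC(N)(O)[CH:6]=[O:9]`. This step is classed by the bonds that change in it: a carbon-carbon bond forms, a hydrogen-nitrogen bond forms, a carbon-carbon bond breaks, a hydrogen-oxygen bond breaks, a carbon-oxygen single bond becomes a double bond and a carbon-nitrogen double bond becomes a single bond; the other members are steps that start from two molecules, taken from a public data set and computed anew, that share this pattern. In the steps of one class the same bonds change and the same ones share an atom; the members have at most 10 non-hydrogen atoms.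

What does the imine bring? It is methanimine: C1 is a methylene carbon with two hydrogens, N3 bears one hydrogen, and C1-N3 is the double bond between them. Neither reacting atom carries a further group.

What does the amino diol bring? Its reacting carbon C6 bears one hydrogen, the hydroxyl oxygen O9 with H9 on it, and two carbon neighbours. One neighbour is C2, the methylene carbon of an ethyl group, which carries a methyl group beyond its bond to C6. The other neighbour is a carbon that bears no hydrogen and carries a methyl group, an amino group and a second hydroxyl group.

Which bonds change between these atoms? C6-C2 breaks and O9-H9 breaks, both within the amino diol. C1-C2 forms, which hands the ethyl group to the imine carbon, and N3-H9 forms, which hands the hydroxyl hydrogen to the imine nitrogen. C6-O9 rises to a double bond, and C1-N3 drops to a single bond.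

Which atoms make up the ring at the saddle point? The reacting atoms form a ring of six atoms there: C1, C2, C6, O9, H9 and N3, in that sequence round the ring.

What is new in the products? The amine `C[CH2:2][CH2:1][NH2:3]` has a new carbon chain of three atoms, with C1 now bearing C2, two hydrogens and N3, and with N3 now an amino nitrogen that holds the former H9. The aldehyde `CC(N)(O)[CH:6]=[O:9]` has its formyl group at C6, with O9 as the carbonyl oxygen.

Both barriers count from the separated molecules, at B3LYP-D3(BJ)/def2-SVP, with geometries and harmonic frequencies of that level, as ideal gases at 298.15 K and 1 atm each; in this class two molecules meet at the saddle point. A Gibbs free energy of activation adds to the electronic barrier the changes in zero-point energy, thermal enthalpy and, times minus the temperature, entropy. This step has an electronic barrier of 60.8 kcal/mol; in free energy it stands at 71.1 kcal/mol: a correction of +10.3 kcal/mol. +11.8 kcal/mol is the entropy term by itself: where two molecules moved and turned freely, one unit does so at the saddle point, and the rest has become vibration. +11.1 kcal/mol is the median correction over 129 of the class's steps, and +9.9 kcal/mol to +12.4 kcal/mol holds four in five of them; the step told here lies inside that range. With 11.1 kcal/mol added, the electronic barrier met the barrier in free energy within 1.3 kcal/mol in at least four of five counted steps; the same serves for a further step of the class. Tried on this step: 60.8 kcal/mol and 11.1 kcal/mol add up to 71.9 kcal/mol; the calculation gives 71.1 kcal/mol: 0.8 kcal/mol off, inside the margin.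

How often such an estimate holds was counted on some computed cases of the class; for further cases it may hold less often.

On the same geometries the more reliable ωB97M-V/def2-TZVP gives this step an electronic barrier of 73.1 kcal/mol.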